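What could the forecaster see, and what not? It saw the drawn structures, the list of bonds that change, and the question; it saw no energy, no length, no bond order. The reaction is `[CH2:6]=[CH:4][CH:5]=[CH2:7].N#C/[CH:1]=[CH:9]/Cl>>N#C[C@@H:1]1[CH2:6][CH:4]=[CH:5][CH2:7][C@H:9]1Cl`. To fix the names: partner A is `[CH2:6]=[CH:4][CH:5]=[CH2:7]`, which bears C4, C5, C6 and C7, and partner B is `N#C/[CH:1]=[CH:9]/Cl`, which bears C1 and C9. As drawn, C6-C1 forms and C7-C9 forms, so a cyclohexene ring closes. C1 carries the cyano group and C9 carries the chlorine.

How did the reasoning go from there? The forecaster reasoned that the cyano group would pull the barrier down. It thought that the chlorine would help only weakly, and that the unsubstituted four-carbon partner would add nothing of its own. On the two new bonds, the forecaster argued that the cyano group should draw electron density toward C1 and so favour bonding there, but it mistook the favoured site: a cyano group makes the far carbon, C9, the electrophilic end. It expected C6-C1 to be the shorter contact at the saddle point, and it expected C7-C9 to be the longer one. The forecaster judged that the difference between them would stay moderate. On the position of the saddle point, the forecaster reasoned that the energy released on ring formation should place it early.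

What has to be known first is the geometry at the saddle point. The endo transition state, in which the reacting atoms form a ring of six atoms, has a C6-C1 distance of 2.31 Å at the transition state. On that contact, the forecast of 2.15 Å for C6-C1 came out 0.16 Å too short. What of the bond at the chlorine-bearing carbon? The optimised structure shows a C7-C9 distance of 2.21 Å. The forecast of 2.35 Å for C7-C9 came out 0.14 Å too long, which counts as a hit. Set side by side, C6-C1 at the transition state, 2.31 Å, is longer than C7-C9, 2.21 Å. The forecast that C6-C1 would be the shorter contact does not hold.

A length alone does not say how much bonding there is, and that takes a definition: the charges are IAO charges and the bond orders are of Wiberg's kind, in the IAO basis, at B3LYP-D3(BJ)/def2-SVP. With it, C6-C1 has made 31% of its change in bond order at the transition state, and C7-C9 has made 38% of its change in bond order. As a single figure, the two forming bonds have made 35% of their change in bond order on average. Where on the way from reactants to product does that leave the saddle point? The blind forecast that the transition state would be early holds: the saddle point is early.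

Which way does charge move between the two molecules? In the calculation, partner A has given up 0.12 e of charge at the transition state. The frontier orbitals can be asked the same thing: the gap from the HOMO of partner A to the LUMO of partner B at B3LYP-D3(BJ)/def2-SVP, 4.5 eV, is smaller than the gap from the HOMO of partner B to the LUMO of partner A at B3LYP-D3(BJ)/def2-SVP, 6.7 eV.

How high is the climb, and what is it counted from? The convention comes first: energies are given in electronic energy at ωB97M-V/def2-TZVP//B3LYP-D3(BJ)/def2-SVP in the gas phase, unless something else is named, and a barrier is counted from the separated molecules. How strongly does the answer depend on the method? With the geometries fixed, keeping the structures of the saddle point and of the minima on both sides as B3LYP-D3(BJ)/def2-SVP gave them, the barrier in electronic energy above the separated molecules in the gas phase is 14.2 kcal/mol at B3LYP-D3(BJ)/def2-SVP, 17.5 kcal/mol at B3LYP-D3(BJ)/def2-TZVP, 19.7 kcal/mol at ωB97X-D/6-311+G(d,p), 21.7 kcal/mol at ωB97X-D/def2-TZVP and 20.2 kcal/mol at ωB97M-V/def2-TZVP. The value to be judged is a barrier of 20.2 kcal/mol in electronic energy above the separated molecules at ωB97M-V/def2-TZVP//B3LYP-D3(BJ)/def2-SVP in the gas phase. Against that number, the blind forecast of 18.0 kcal/mol for the barrier in electronic energy above the separated molecules at ωB97M-V/def2-TZVP//B3LYP-D3(BJ)/def2-SVP in the gas phase came out 2.2 kcal/mol too low.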